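Start with what sits on the reacting atoms. In the aldehyde `C[C:1](N)(N)[CH:4]=O`, C1 carries two amino groups and a methyl group, and its fourth bond goes to C4, the aldehyde carbon with its oxygen and its one hydrogen. The other partner is ethane, `C[CH3:8]`: C8 is a plain carbon with a methyl group beside it and three hydrogens on it, H8 among them. Written out with labels, the reaction is `C[CH3:8].C[C:1](N)(N)[CH:4]=O>>C[CH:1](N)N.C[CH2:8][CH:4]=O`.

Reading across the arrow, C1-C4 breaks and C8-H8 breaks, while C1-H8 forms and C4-C8 forms. The aldehyde group moves from C1 to C8, and H8 moves from C8 to C1. The products are `C[CH:1](N)N` and the aldehyde `C[CH2:8][CH:4]=O`. The reacting atoms C1, C4, C8 and H8 make up a ring of four atoms at the transition state.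

Here is what a forecaster expected from the structures alone. The forecaster pictured a swap of two sigma bonds with no nitrogen lone pair placed to assist it, but was probably mistaken about the lone pairs: both nitrogens sit on C1, where they can donate into the breaking C1-C4 bond. It reasoned that strong bonds would have to stretch before any new bonding paid them back. From that picture it judged that the two amino groups on C1 should help only a little. The forecaster argued that the carbon-hydrogen bond of ethane would have no activating group, and it expected that to weigh on the barrier. The forecaster reasoned that one carbon-carbon and one carbon-hydrogen bond would be traded for the same kinds, so the transition state should sit near the middle of the path. The forecaster thought the bonds should advance unevenly. It expected the light hydrogen to detach from C8 before C1-H8 was fully made. It expected the carbon-carbon exchange to lag. That would give one transition state on a path in two stages, with hydrogen motion coming first and carbon-carbon reorganisation second.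

Now to the calculation, following the path from the reactant end. Unless something else is named, an energy here is an electronic energy at B3LYP-D3(BJ)/def2-SVP in the gas phase, and a barrier is counted from the complex of the two partners. The bond orders are of Wiberg's kind, in the IAO basis and the charges are IAO charges. Four bonds are worth watching all the way: C1-H8, C4-C8, C8-H8 and C1-C4. Take them at a point on the climb. At 24% of the stretch of the path in which the bonds change the electronic energy at B3LYP-D3(BJ)/def2-SVP in the gas phase is 56.6 kcal/mol above the complex of the two partners, with C1-H8 at 2.02 Å (bond order 0.01), C4-C8 at 2.05 Å (0.20), C8-H8 at 1.12 Å (0.66), C1-C4 at 1.82 Å (0.73).

Where is the transition state? The transition state lies at 40% of the stretch of the path in which the bonds change. How much does it cost to get there? The calculation puts the step at a barrier of 78.8 kcal/mol in electronic energy above the complex of the two partners at B3LYP-D3(BJ)/def2-SVP in the gas phase. Beside it stands a barrier of 81.7 kcal/mol in electronic energy above the complex of the two partners at ωB97M-V/def2-TZVP//B3LYP-D3(BJ)/def2-SVP in the gas phase. Now the height. The blind forecast of 78.0 kcal/mol for the barrier in electronic energy above the complex of the two partners at B3LYP-D3(BJ)/def2-SVP in the gas phase was 0.8 kcal/mol too low, which counts as a hit.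

What do the four bonds look like at that top? At 40% of the stretch of the path in which the bonds change the electronic energy at B3LYP-D3(BJ)/def2-SVP in the gas phase is 78.8 kcal/mol above the complex of the two partners, with C1-H8 at 1.64 Å (bond order 0.13), C4-C8 at 1.89 Å (0.49), C8-H8 at 1.50 Å (0.21), C1-C4 at 1.97 Å (0.43). The blind forecast that the transition state would be central holds: judged by how far the bond changes have come, the transition state is central.

Now the two bonds that share H8. At the transition state, C1-H8 is less advanced than C8-H8. The blind forecast that C8-H8 would change before C1-H8 along the path has the numbers leaning in its favour: they put C8-H8 ahead, though not by enough on every measure for a firm call.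

The two carbon-carbon changes are the next pair to read. At the transition state, C1-C4 and C4-C8 are about equally far along. Along the path C1-C4 and C4-C8 change together. What of the path as a whole? The blind forecast that the path would run in two stages does not hold: along the path the bonds change in one stage.

Next, look at the two new bonds, C1-H8 and C4-C8, at the last point of the stretch. At 97% of the stretch of the path in which the bonds change the electronic energy at B3LYP-D3(BJ)/def2-SVP in the gas phase is 17.3 kcal/mol above the complex of the two partners, with C1-H8 at 1.10 Å (bond order 0.79), C4-C8 at 1.53 Å (0.98), C8-H8 at 2.22 Å (0.00), C1-C4 at 2.57 Å (0.04). The point at 97% of that stretch is not the path's end: its energy stands 17.4 kcal/mol above the minimum at the product end of the path. The step comes with a reaction energy of -0.1 kcal/mol in electronic energy between the minima at the two ends of the path at B3LYP-D3(BJ)/def2-SVP in the gas phase.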